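How does this step run, bond by bond, from the left side to the right: `C[C:1]#[N+:8][S-:5].C[C:3](C)=[CH:9]c1ncco1>>C[C:1]1=[N:8][S:5][C:3](C)(C)[C@@H:9]1c1ncco1`?

That is a good question to take slowly, so let us start with the bonds that have to change. Two bonds form, C1-C9 and S5-C3. No bond breaks outright. C9-C3 drops to a single bond, and C1-N8, drawn triple on the left, is drawn double on the right.

Now look at what those atoms carry. The left-hand molecule is a chain of three atoms: C1 bears a methyl group and is bonded to N8, which has the formal plus charge, and N8 is bonded to S5, which has the formal minus charge. In the other molecule, C3 bears two methyl groups, while C9 bears one hydrogen and a five-membered ring holding one oxygen and one nitrogen. The two ends of the chain, C1 and S5, join the two ends of the double bond, C9 and C3, so a ring closes. That ring runs C1, N8, S5, C3, C9 and back to C1. On the right, S5 is bonded to N8 and C3, and neither S5 nor N8 carries a formal charge. The right-hand structure has a new five-membered ring.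

As drawn, from left to right, this step is a 1,3-dipolar cycloaddition of a nitrile sulfide to an alkene.

Some things stay open. Where along the path does the transition state lie, and how high is it? Do the two new bonds change together or one after the other? How many stages does the path have?

We need two conventions for the numbers. Unless something else is named, an energy here is an electronic energy at B3LYP-D3(BJ)/def2-SVP in the gas phase, and a barrier is counted from the complex of the two partners. The bond orders are of Wiberg's kind, in the IAO basis.

Now walk along the path from the reactant end. Keep your eye on two distances, C1-C9 and S5-C3, and on their bond orders. At 3% of the stretch of the path in which the bonds change the electronic energy at B3LYP-D3(BJ)/def2-SVP in the gas phase is 8.3 kcal/mol above the complex of the two partners, with C1-C9 at 2.69 Å (bond order 0.04), S5-C3 at 2.89 Å (0.08).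

Next, look for the top of the climb. Where is it? The transition state comes at 39% of the stretch of the path in which the bonds change, and judged by how far the bond changes have come, the transition state is early.

The same two distances are the thing to read at that top. At 39% of the stretch of the path in which the bonds change the electronic energy at B3LYP-D3(BJ)/def2-SVP in the gas phase is 16.0 kcal/mol above the complex of the two partners, with C1-C9 at 2.24 Å (bond order 0.29), S5-C3 at 2.60 Å (0.32).

How high is that top? The climb comes out as a barrier in electronic energy above the complex of the two partners at B3LYP-D3(BJ)/def2-SVP in the gas phase that comes to 16.0 kcal/mol. Beside it stands a barrier in electronic energy above the complex of the two partners at ωB97M-V/def2-TZVP//B3LYP-D3(BJ)/def2-SVP in the gas phase that comes to 18.1 kcal/mol.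

Now take up your bonds one against the other. At the transition state, S5-C3 and C1-C9 are about equally far along. At what point on the path has each of them reached the middle of its change? C1-C9 is half changed at 52% of the stretch of the path in which the bonds change, and S5-C3 is half changed at 51% of that stretch.

And how many stages are there? The path has a single stage.

One more place on the path deserves a look, with the same two distances in view. At 96% of the stretch of the path in which the bonds change the electronic energy at B3LYP-D3(BJ)/def2-SVP in the gas phase is 14.9 kcal/mol below the complex of the two partners, with C1-C9 at 1.58 Å (bond order 0.92), S5-C3 at 2.10 Å (0.84). At 96% of that stretch the path is not yet at its end: the energy there lies 11.7 kcal/mol above the minimum at the product end of the path. The calculation has a reaction energy in electronic energy between the minima at the two ends of the path at B3LYP-D3(BJ)/def2-SVP in the gas phase that comes to -26.6 kcal/mol. With the geometries unchanged, a better level, ωB97M-V/def2-TZVP, gives this step a reaction energy of -38.0 kcal/mol.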